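Two cyclobutenes differ in one group. The first, `CC(C)(C)O[C@H:5]1[CH:2]=[CH:4][CH2:7]1`, carries a tert-butoxy group on C5, joined to that ring carbon through its oxygen. The second, `N#Cc1ccc([C@@H:5]2[CH:2]=[CH:4][CH2:7]2)cc1`, carries a 4-cyanophenyl group on the same atom, joined through a carbon of the benzene ring. The four-membered ring of each is drawn with one double bond and one methylene carbon. Its atoms are C5, C2, C4 and C7, with the double bond between C2 and C4 and the methylene carbon at C7. On opening, C5-C7 breaks, C5-C2 and C4-C7 each rise to a double bond, and C2-C4 drops to a single bond. The two members share every reacting atom and every bond change, and only the group on C5 is varied. That group sits directly on an atom that loses a bond.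

From the structures, the forecaster reasoned that the oxygen of the tert-butoxy group would donate a lone pair into the breaking bond as C5 rotated outward. The forecaster expected this donation to stabilise the transition structure and to lower the barrier. The 4-cyanophenyl group would have no lone pair to donate, and its conjugation with the developing diene was expected to help less. The forecaster concluded that the tert-butoxy member would have the lower barrier, and it guessed a definite size for the gap.

Barriers are counted from the reactant at its lowest located minimum; unless something else is named they are given in electronic energy, in the gas phase, at ωB97M-V/def2-TZVP//B3LYP-D3(BJ)/def2-SVP. The blind forecast that the tert-butoxy member would have the lower barrier holds: the barrier in electronic energy above the reactant at its lowest located minimum at ωB97M-V/def2-TZVP//B3LYP-D3(BJ)/def2-SVP in the gas phase for the tert-butoxy member, 26.5 kcal/mol, is lower than that for the 4-cyanophenyl member, 31.8 kcal/mol. As to the size of the difference, the blind forecast of 3.0 kcal/mol for the gap by which the tert-butoxy member would lie below the other, both barriers taken in electronic energy above the reactant at its lowest located minimum at ωB97M-V/def2-TZVP//B3LYP-D3(BJ)/def2-SVP in the gas phase, came out 2.3 kcal/mol too small. In the calculation, the barrier in electronic energy above the reactant at its lowest located minimum at ωB97M-V/def2-TZVP//B3LYP-D3(BJ)/def2-SVP in the gas phase of the 4-cyanophenyl member lies 5.3 kcal/mol above that of the tert-butoxy member. The geometries carry energies of their own, and the barrier in electronic energy above the reactant at its lowest located minimum at B3LYP-D3(BJ)/def2-SVP in the gas phase for the tert-butoxy member, 23.4 kcal/mol, is lower than that for the 4-cyanophenyl member, 27.6 kcal/mol. Across the whole step from ring to diene, the reaction energy in electronic energy between the separate, relaxed molecules of the two sides at ωB97M-V/def2-TZVP//B3LYP-D3(BJ)/def2-SVP in the gas phase for the tert-butoxy member, -12.4 kcal/mol, and that for the 4-cyanophenyl member, -11.4 kcal/mol, are about the same.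

Now the saddle point between ring and diene in each member. Charges are IAO charges and bond orders are Wiberg bond orders in the IAO basis, at B3LYP-D3(BJ)/def2-SVP. The transition state is central in both members. The bond to ask about is C5-C7, the one that breaks, with the varied group on its C5 end. At C5, the charge on C5 at the transition state of the tert-butoxy member, 0.10 e, is more positive than that at the transition state of the 4-cyanophenyl member, -0.12 e. At C7, the methylene end of the same bond, the charge on C7 at the transition state of the tert-butoxy member, -0.33 e, is more negative than that at the transition state of the 4-cyanophenyl member, -0.25 e. Does the charge on C7 at the transition state go along with the barrier here?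

In this pair the lower barrier in electronic energy above the reactant at its lowest located minimum at ωB97M-V/def2-TZVP//B3LYP-D3(BJ)/def2-SVP in the gas phase goes with the more negative charge on C7 at the transition state.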